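The forecaster saw the structures, the bonds that change, the level, the medium and the question, and it saw no number of the calculation. The step as drawn is `CC(=O)[N-:8]/[N+:6](C)=[N:2]/C.C[C:7]#[C:9]c1ncco1>>CC(=O)[N:8]1[N:6](C)[N:2](C)[C:9](c2ncco2)=[C:7]1C`. As drawn, from left to right, this step is a 1,3-dipolar cycloaddition of an azimine to an alkyne. Partner A is `C/[N:2]=[N+:6](\C)[N-:8]C(C)=O`, which bears N2, N6 and N8, and partner B is `C[C:7]#[C:9]c1ncco1`, which bears C7 and C9. In partner A, N8 bears the acetyl group and the formal negative charge, N6 is the middle nitrogen with a methyl group and the formal positive charge, and N2 is the other terminus, also with a methyl group. In partner B, C7 bears a methyl group and C9 bears the oxazole ring. N2-C9 and N8-C7 form, the N2-N6 double bond becomes single, and the product holds a five-membered ring of N2, N6, N8, C7 and C9, with a double bond between C7 and C9.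

The forecaster reasoned from the groups on these atoms. The forecaster reasoned that the acetyl group should pull the lone pair of N8 into the carbonyl and leave N8 the more reluctant terminus. The forecaster then took the methylated imine nitrogen N2 for the more nucleophilic end, probably mistakenly, as that end is more likely N8, and so expected N2 to lead the bond formation. The forecaster argued that the oxazole ring would polarise the triple bond through conjugation. C9 was thought to offer the best support for a new bond through the heteroaryl ring, which is probably mistaken, since such a ring usually favours bonding at the far carbon, C7. The forecaster concluded that the N2-C9 distance would be noticeably shorter than the N8-C7 distance at the transition state. The forecaster reasoned that an alkyne substituted at both carbons and a dipole damped by the acyl group should make for a slow step. The forecaster pictured both forming bonds still stretched and the alkyne only partly bent, and it judged the transition state central.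

The calculation locates a saddle point with a single imaginary frequency of 342i cm-1, and the path runs in one stage. Two distances describe its geometry. N2-C9 joins the methylated terminus to the carbon that bears the oxazole ring, and the optimised structure has N2-C9 at 2.27 Å at the transition state. The forecast of 2.15 Å for N2-C9 proved 0.12 Å too short, which counts as a hit. N8-C7 joins the acetylated terminus to the carbon that bears the methyl group, and here the structure has N8-C7 at 2.09 Å. The forecast of 2.35 Å for N8-C7 proved 0.26 Å too long. Set side by side, N2-C9 at the transition state, 2.27 Å, is longer than N8-C7, 2.09 Å. The blind forecast that N2-C9 would be noticeably shorter than N8-C7 does not hold. At the close of the path the ring stands complete, with N2-C9 at 1.42 Å at the product end of the path and N8-C7 at 1.43 Å.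

The frontier orbitals of the two partners come next. Partner A has the HOMO of partner A at -6.4 eV at B3LYP-D3(BJ)/def2-SVP and the LUMO of partner A at -1.7 eV at B3LYP-D3(BJ)/def2-SVP. Partner B has the HOMO of partner B at -6.4 eV at B3LYP-D3(BJ)/def2-SVP and the LUMO of partner B at -1.0 eV at B3LYP-D3(BJ)/def2-SVP. Across the pair, the gap from the HOMO of partner B to the LUMO of partner A at B3LYP-D3(BJ)/def2-SVP, 4.7 eV, is smaller than the gap from the HOMO of partner A to the LUMO of partner B at B3LYP-D3(BJ)/def2-SVP, 5.4 eV. The flow of charge between the partners at the saddle point is the next point. By bond order is meant the Wiberg bond order in the IAO basis, by charge the IAO charge, at B3LYP-D3(BJ)/def2-SVP. Partner A has given up 0.04 e of charge at the transition state, and partner B has taken up 0.04 e of charge at the transition state.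

The energies of the step are the next question. The level is ωB97M-V/def2-TZVP//B3LYP-D3(BJ)/def2-SVP in the gas phase, the energies are given in electronic energy and a barrier is counted from the complex of the two partners, unless something else is named. Over the whole step the calculation gives a -48.3 kcal/mol reaction energy at ωB97M-V/def2-TZVP//B3LYP-D3(BJ)/def2-SVP in the gas phase, in electronic energy, between the minima at the two ends of the path. The climb to the saddle point comes out as a barrier of 19.9 kcal/mol at ωB97M-V/def2-TZVP//B3LYP-D3(BJ)/def2-SVP in the gas phase, in electronic energy, above the complex of the two partners. The blind forecast of 20.0 kcal/mol for the barrier in electronic energy above the complex of the two partners at ωB97M-V/def2-TZVP//B3LYP-D3(BJ)/def2-SVP in the gas phase proved 0.1 kcal/mol too high, which counts as a hit.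

How far have the bonds come at the saddle point? The two new bonds carry N2-C9 with a bond order of 0.27 at the transition state and N8-C7 with a bond order of 0.34. The bonds of the two partners show N2-N6 with a bond order of 1.37, N6-N8 with a bond order of 1.22 and C9-C7 with a bond order of 2.34. In the motion across the saddle point, N2-C9 makes up 41% of the stretching of the two forming bonds in the imaginary mode, and N8-C7 makes up 59% of the stretching of the two forming bonds in the imaginary mode. The structure has a synchronicity of 0.87 at the transition state. N2-C9 stands at 26% of its change in bond order at the transition state, and N8-C7 stands at 34% of its change in bond order. The two forming bonds have made 30% of their change in bond order on average. The blind forecast that the transition state would be central does not hold: this is an early transition state.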